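Which bonds must be made and broken in `C[S@@:3]([CH2:4][CH3:2])=[N:9]C(=O)OC1CCC1>>[CH2:2]=[CH2:4].C[S:3][NH:9]C(=O)OC1CCC1`, and how high is the barrier of this step? H2-N9 must form, and H2-C2 and C4-S3 must break. As drawn, from left to right, this step is a syn elimination of a sulfilimine over five centres, the nitrogen taking the beta hydrogen, giving an alkene and a sulfenamide. The reactant has S3 at its centre, bound to a methyl group, to an ethyl group through C4, and to N9 by a drawn double bond. S3 is drawn with a defined configuration. In the ethyl group, C4 is the methylene carbon on sulfur and C2 is the terminal carbon, which carries H2 and two further hydrogens. N9 bears no hydrogen in the reactant, and its other substituent is a carbonyl carbon. That carbon also holds an oxygen, which is bound to a cyclobutane ring of four carbons. The atoms H2, C2, C4, S3 and N9 form a chain, with H2 and N9 at its two ends. Two molecules result. C2-C4 rises to a double bond in ethene, where C2 and C4 are methylene ends. In the sulfenamide, S3 bears the methyl group and a single bond to N9, and N9 now bears the former H2.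

In this class one molecule passes through the saddle point; its barriers here are measured from the reactant at its lowest located minimum, at B3LYP-D3(BJ)/def2-SVP, on that level's own geometries and harmonic frequencies, the gas ideal at 1 atm, 298.15 K. To reach a free energy of activation the electronic barrier is corrected for zero-point energy, for thermal enthalpy and, through minus the temperature times its change, for entropy. In electronic energy the barrier is 25.8 kcal/mol, in free energy 21.6 kcal/mol: this step's correction comes to -4.2 kcal/mol. The entropy term alone comes to -0.3 kcal/mol: a single molecule keeps its translation and nearly all its rotation on the way to the saddle point. The corrections of 95 counted steps of the class have a median of -3.6 kcal/mol; four fifths lie from -4.2 kcal/mol to -3.1 kcal/mol; the step told here lies at the lower end of that range. The rule to carry over: electronic barrier less 3.6 kcal/mol gives the barrier in free energy, within 0.6 kcal/mol for at least four in five counted steps. For this step the median correction gives 22.2 kcal/mol, the computed barrier 21.6 kcal/mol: a gap of 0.6 kcal/mol, inside the margin. With the geometries unchanged, a better level, ωB97M-V/def2-TZVP, gives this step an electronic barrier of 36.0 kcal/mol.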